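How high is the barrier for this step, `CO[C@H:2]1[C:1](=O)[CH:7]=[C:9]1c1ccncc1>>CO/[CH:2]=[C:9](/c1ccncc1)[CH:7]=[C:1]=O`?

Let us read the drawing from left to right, and take the ring atoms in turn. The four-membered ring on the left runs C1, C2, C9, C7 and back to C1. C1 carries the carbonyl oxygen. C2 carries the methoxy group and one hydrogen, C9 carries the pyridine ring, and C7 carries one hydrogen. C7-C9 is the drawn ring double bond.

On the right the ring is gone. One bond breaks, C1-C2. C1-C7 rises to a double bond, C9-C2 rises to a double bond, and C7-C9 drops to a single bond.

As drawn, from left to right, this step is an electrocyclic ring opening of a cyclobutenone to a vinylketene.

That leaves us some questions to put on the board. How far has C1-C2 stretched at the saddle point? Where do the three remaining ring bonds stand there? Do the two carbons of the breaking bond take on charge as they part?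

For the breaking bond, the optimised structures have C1-C2 measuring 1.58 Å at the reactant end of the path and C1-C2 measuring 2.10 Å at the transition state. Before we go on, a word on our yardsticks: the bond orders are of Wiberg's kind, in the IAO basis and the charges are IAO charges, at B3LYP-D3(BJ)/def2-SVP. At the saddle point we find C1-C2 with a bond order of 0.41 at the transition state, and C1-C2 has covered 56% of the way to its product bond order. The three remaining ring bonds show C1-C7 with a bond order of 1.35, C9-C2 with a bond order of 1.22 and C7-C9 with a bond order of 1.34.

Where on the path does that put us? This is a central transition state, and the path runs in one stage.

Now the charges, one carbon at a time. At the carbonyl end we compare a charge of 0.34 e on C1 at the reactant end of the path with a charge of 0.37 e on C1 at the transition state. At the methoxy end we compare a charge of 0.03 e on C2 at the reactant end of the path with a charge of -0.01 e on C2 at the transition state.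

We can now return to the question we opened with. For the energies, the setting, unless another is named: electronic energy, ωB97M-V/def2-TZVP//B3LYP-D3(BJ)/def2-SVP, the gas phase, with a barrier measured from the reactant at its lowest located minimum. The calculation arrives at a barrier that comes to 37.0 kcal/mol in electronic energy above the reactant at its lowest located minimum at ωB97M-V/def2-TZVP//B3LYP-D3(BJ)/def2-SVP in the gas phase. And where does the step end? We finish with a reaction energy that comes to -3.2 kcal/mol in electronic energy between the reactant and the product, each at its lowest located minimum at ωB97M-V/def2-TZVP//B3LYP-D3(BJ)/def2-SVP in the gas phase.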